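`CC(C)/[CH:9]=[S+:5]/[O-:4].C[C:6](c1ccoc1)=[CH2:8]>>CC(C)[C@@H:9]1[S:5][O:4][CH2:8][C@@:6]1(C)c1ccoc1`

`CC(C)/[CH:9]=[S+:5]/[O-:4].C[C:6](C1CC1)=[CH2:8]>>CC(C)[C@@H:9]1[S:5][O:4][CH2:8][C@@:6]1(C)C1CC1`

The two reactions drawn here belong to one class: read from left to right, each is a 1,3-dipolar cycloaddition of a sulfine (a thiocarbonyl oxide) to an alkene.

Both reactions start from the same dipole, in which C9 carries an isopropyl group and one hydrogen and is doubly bonded to S5; S5 bears a formal positive charge and is bonded to O4, which bears a formal negative charge. The two alkenes share a frame as well: C8 is a methylene end, doubly bonded to C6, and C6 carries a methyl group. In the 3-furyl member and the cyclopropyl member alike, two bonds form, C9-C6 and O4-C8. No bond breaks as drawn: the C9-S5 double bond drops to a single bond, and the C6-C8 double bond drops to a single bond. The one group that is changed stands on C6, an atom at which a new bond forms. It is a furan ring in the 3-furyl member and a ring of three carbons in the cyclopropyl member. Each product is an uncharged five-membered ring that runs through C9, S5, O4, C8 and C6. In it, C9 keeps the isopropyl group, and C6 keeps the methyl group and the changed group.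

Electronic energy and the level B3LYP-D3(BJ)/def2-SVP hold for every barrier here; either member's barrier starts from the separated molecules; the geometries come from the gas phase for both media; two barriers that lie 1.0 kcal/mol or less apart count as too close to call. The members are compared by their endo transition states, and the exo ones are left out. Endo and exo go by the alkene's methyl group here, and not by the group that is varied.

The 3-furyl member's barrier stands at 9.8 kcal/mol and the cyclopropyl member's at 11.8 kcal/mol in the gas phase; the gap is 2.0 kcal/mol, and the lower barrier is the 3-furyl member's.

In a conductor-like polarizable continuum model of acetonitrile the calculation gives 13.1 kcal/mol for the 3-furyl member and 14.1 kcal/mol for the cyclopropyl member: the two lie 1.0 kcal/mol apart, too close to call.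

With the change of medium the 3-furyl member's barrier moves by +3.3 kcal/mol and the cyclopropyl member's by +2.3 kcal/mol; the gap between the two, counted as the cyclopropyl member's barrier less the 3-furyl member's, changes from +2.0 kcal/mol to +1.0 kcal/mol, by 1.0 kcal/mol.

Among 436 counted pairs that 356 reactions of the class form, a barrier's move has a median size of 2.2 kcal/mol, a gap's move one of 0.7 kcal/mol, and eight of ten gaps move by no more than 1.1 kcal/mol; where the gap is called in the gas phase, in 297 pairs, the order holds in the conductor-like model of acetonitrile in 252, turns in none and is too close to call in 45; this pair is among those counted.

For a further pair of this class, the gap in the gas phase stands for the gap in the conductor-like model of acetonitrile, give or take 1.1 kcal/mol in eight cases of ten; the barriers themselves move at least twice as far: 2.2 kcal/mol in the median against 0.7 kcal/mol; none of these numbers says how accurate the continuum model is.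

This pair's gap moves by 1.0 kcal/mol, within the 1.1 kcal/mol that eight of ten keep; the 3-furyl member has the lower barrier in the gas phase; in the conductor-like model of acetonitrile the two are too close to call.

How often such an estimate holds was counted on some computed cases of the class; for further cases it may hold less often.

Oxidised sulfur needs a larger basis than def2-SVP. The gas-phase barriers are better taken from ωB97M-V/def2-TZVP, which on the same geometries gives 21.7 kcal/mol for the 3-furyl member and 23.5 kcal/mol for the cyclopropyl member.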